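I start from the drawing: `[CH2:7]=[N+:6]=[N-:3].Fc1ccc([C:4]#[CH:2])cc1>>Fc1ccc([C:4]2=[CH:2][N:3]=[N:6][CH2:7]2)cc1`. C4 carries the para-fluorophenyl ring. C2 carries a hydrogen. On the other partner, C7 is a methylene end, N6 stands in the middle and N3 is the terminal nitrogen. I commit to the bonds: C7-C4 forms and N3-C2 forms. C7-N6 drops to a single bond, and C2-C4 drops from a triple to a double bond. The product carries a five-membered ring. The step drawn here, read from left to right, is a 1,3-dipolar cycloaddition of a diazo compound to an alkyne.

What should the climb cost? The forecaster reasoned that the linear triple bond would have to bend on the way to the saddle point. It reasoned that this distortion would cost energy. The forecaster thought the fluorophenyl group would hardly disturb the alkyne. And what should the step release? The forecaster reasoned that two pi bonds would be traded for two sigma bonds. It reasoned that using up the high-energy diazo partner would add to the release. It expected a reaction running steeply downhill.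

Now I want the real height. I fix the convention first. The setting, unless another is named: electronic energy, ωB97M-V/def2-TZVP//B3LYP-D3(BJ)/def2-SVP, the gas phase, with a barrier measured from the separated molecules. The calculation gives a barrier that comes to 18.0 kcal/mol in electronic energy above the separated molecules at ωB97M-V/def2-TZVP//B3LYP-D3(BJ)/def2-SVP in the gas phase. The blind forecast of 13.0 kcal/mol for the barrier in electronic energy above the separated molecules at ωB97M-V/def2-TZVP//B3LYP-D3(BJ)/def2-SVP in the gas phase came out 5.0 kcal/mol too low.

Next I ask where the count begins. The two partners also form a complex, and that is a second zero. From it I get a barrier that comes to 20.8 kcal/mol in electronic energy above the complex of the two partners at ωB97M-V/def2-TZVP//B3LYP-D3(BJ)/def2-SVP in the gas phase. Now I check how far apart the two zeros lie. Counted from the complex of the two partners the barrier in electronic energy at B3LYP-D3(BJ)/def2-SVP in the gas phase is 3.8 kcal/mol higher than counted from the separated molecules. One caution: in a basis of this size each partner borrows the other's basis functions once the two are close, which lowers the complex and the transition state by a few kcal/mol against the separated molecules (basis-set superposition).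

I keep the structures fixed and change the method. With the saddle point and the minima on both sides kept as optimised at B3LYP-D3(BJ)/def2-SVP, the barrier in electronic energy above the separated molecules in the gas phase comes to 15.1 kcal/mol at B3LYP-D3(BJ)/def2-SVP, 18.9 kcal/mol at B3LYP/6-31G(d), 17.7 kcal/mol at M06-2X/6-311+G(d,p), 14.1 kcal/mol at PBE0-D3(BJ)/def2-SVP and 18.0 kcal/mol at ωB97M-V/def2-TZVP. I spell out two of those steps against the geometry's own method. In electronic energy in the gas phase, the change from B3LYP-D3(BJ)/def2-SVP to B3LYP/6-31G(d)//B3LYP-D3(BJ)/def2-SVP raises the barrier, counted from the separated molecules, by 3.8 kcal/mol. In electronic energy in the gas phase, the change from B3LYP-D3(BJ)/def2-SVP to M06-2X/6-311+G(d,p)//B3LYP-D3(BJ)/def2-SVP raises the barrier, counted from the separated molecules, by 2.6 kcal/mol.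

One last question on the barrier remains. I take the first solvent, in both models. The barrier, counted from the separated molecules, moves by 0.9 kcal/mol on the way from the gas phase into a conductor-like polarizable continuum model of acetonitrile, at B3LYP-D3(BJ)/def2-SVP, in electronic energy: the two values count as about the same. The barrier, counted from the separated molecules, moves by 0.0 kcal/mol on the way from the gas phase into the SMD (solvation model based on density) continuum model of acetonitrile, at B3LYP-D3(BJ)/def2-SVP, in electronic energy: the two values count as about the same. I switch to the second solvent. The barrier, counted from the separated molecules, moves by 0.6 kcal/mol on the way from the gas phase into a conductor-like polarizable continuum model of toluene, at B3LYP-D3(BJ)/def2-SVP, in electronic energy: the two values count as about the same. The barrier, counted from the separated molecules, moves by 0.1 kcal/mol on the way from the gas phase into the SMD (solvation model based on density) continuum model of toluene, at B3LYP-D3(BJ)/def2-SVP, in electronic energy: the two values count as about the same.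

Now I go to where the step leads. The calculation finds a -56.3 kcal/mol reaction energy in electronic energy between the separate, relaxed molecules of the two sides at ωB97M-V/def2-TZVP//B3LYP-D3(BJ)/def2-SVP in the gas phase. The blind forecast of -46.0 kcal/mol for the reaction energy in electronic energy between the separate, relaxed molecules of the two sides at ωB97M-V/def2-TZVP//B3LYP-D3(BJ)/def2-SVP in the gas phase came out 10.3 kcal/mol too high. The path has a -53.6 kcal/mol reaction energy in electronic energy between the minima at the two ends of the path at ωB97M-V/def2-TZVP//B3LYP-D3(BJ)/def2-SVP in the gas phase. I note a -51.1 kcal/mol reaction energy in electronic energy between the minima at the two ends of the path at B3LYP-D3(BJ)/def2-SVP in the gas phase.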